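Which groups sit on the reacting atoms here? You can read them off the drawing: `N#CC[C:1]#[CH:3].C[BH:4]C>>C[B:4](C)[C:1](CC#N)=[CH2:3]`. The step drawn here, read from left to right, is a hydroboration of an alkyne by a free monomeric borane, boron and hydrogen adding to one side over four centres. On the left you have two molecules. One is a nitrile with a terminal alkyne: C3 is the end of the triple bond and carries one hydrogen of its own, while C1 carries a methylene group, and that methylene group carries the cyano group. The other is dimethylborane, where B4 carries two methyl groups and the hydrogen H4. On the right you have one molecule, an alkenylborane. What is new there? C1-B4 forms, which puts boron on the inner carbon, and C3-H4 forms, which gives the terminal carbon a second hydrogen. What is gone? B4-H4 breaks. The link between C1 and C3, a triple bond on the left, is drawn as a double bond on the right. In this class two molecules become one; a single level serves throughout, B3LYP-D3(BJ)/def2-SVP in the gas phase, for geometries and harmonic frequencies too; for both reaction energies the reactant side's energy is taken off the product side's: a difference between the separate, relaxed molecules of the two sides; 298.15 K, every species an ideal gas at 1 atm. This step's reaction energy is -56.9 kcal/mol in electronic energy and -41.8 kcal/mol in free energy: a correction of +15.1 kcal/mol. Two molecules end as one, so free motion has turned into vibration: the entropy term alone comes to +11.3 kcal/mol; beside the entropy term stands +3.8 kcal/mol of zero-point energy and thermal enthalpy. Over all 22,021 computed steps in which two molecules become one, whatever their class, none larger than 28 non-hydrogen atoms, the median correction is +18.1 kcal/mol, four in five from +16.1 kcal/mol to +19.7 kcal/mol; without a class to go by, the estimate is the electronic reaction energy plus 18.1 kcal/mol, give or take 2.0 kcal/mol. That margin comes from the classes counted, most of them cycloadditions, and does not hold for every class: many steps that join two molecules add only about 15 kcal/mol. For the 104 steps counted in this class alone the correction has a median of +15.4 kcal/mol and spans +13.8 kcal/mol to +16.6 kcal/mol in four cases of five; this step lies inside that range. To estimate the reaction energy in free energy of a further step of this class, add 15.4 kcal/mol to its electronic reaction energy and allow 1.6 kcal/mol, as far as that range reaches from the median; what the margin covers is the correction's spread, not the error of a reaction energy. On this step the coarser rule gives -38.8 kcal/mol against -41.8 kcal/mol computed: 3.0 kcal/mol apart, outside the coarser rule's margin of 2.0 kcal/mol. The class's rule on this step: -56.9 kcal/mol plus 15.4 kcal/mol gives -41.5 kcal/mol, 0.3 kcal/mol from the computed -41.8 kcal/mol, inside the class's margin of 1.6 kcal/mol; on this step the class's rule is the closer of the two.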